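Here is the step as drawn: `CC(C)/[CH:2]=[S+:6]/[O-:5].C[CH:4]=[CH2:8]>>CC(C)[C@@H:2]1[S:6][O:5][CH2:8][C@@H:4]1C`. The forecaster thought of a three-atom unit running over C2, S6 and O5 that would add to the double bond of propene in a single event. The step drawn here, read from left to right, is a 1,3-dipolar cycloaddition of a sulfine (a thiocarbonyl oxide) to an alkene. Partner A is `CC(C)/[CH:2]=[S+:6]/[O-:5]`, which bears C2, O5 and S6, and partner B is `[CH2:8]=[CH:4]C`, which bears C4 and C8.

I read the drawing before I go on. C2 carries the isopropyl group. C4 carries the methyl group, and C8 is the methylene end. S6 bears a formal plus charge and O5 a formal minus charge. C2-C4 forms and O5-C8 forms. C2-S6 drops to a single bond, and C4-C8 drops to a single bond. The ring that closes has five atoms: C2, C4, C8, O5 and S6. I commit to that ring.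

Back to the forecaster. The forecaster reasoned that C2 should be the electrophilic end and O5 the nucleophilic end. It reasoned that C8 should be the nucleophilic site of the alkene, so it should pair with C2 by charge. The drawing pairs C8 with O5. The forecaster concluded that general overlap of the two pi systems should hold the transition state together. It inferred that the two new bonds would be comparably developed. It argued that a carbon-oxygen bond should be shorter than a carbon-carbon bond at equal progress. It thought the isopropyl group on C2 and the methyl on C4 would push the carbon-carbon distance out. The forecaster expected C2-C4 to be the longer of the two contacts. The forecaster reasoned that weak polar matching and an alkene with no activating substituent should fix the barrier from the complex. It reasoned that two pi bonds turning into two sigma bonds should make the step strongly exothermic. The forecaster concluded that the transition state would be central.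

Now I turn to the calculation. The path runs in one stage.

I take the carbon-carbon contact. The optimised structure has C2-C4 at 2.21 Å at the transition state. The forecast of 2.25 Å for C2-C4 was 0.04 Å too long, which counts as a hit.

On to the oxygen contact. In the same structure I find O5-C8 at 2.14 Å. The forecast of 2.05 Å for O5-C8 was 0.09 Å too short, which counts as a hit. Then I look at the closed ring, which has C2-C4 at 1.55 Å at the product end of the path and O5-C8 at 1.43 Å.

Distance is one measure, and bonding is another. The charges are IAO charges and the bond orders are of Wiberg's kind, in the IAO basis, at B3LYP-D3(BJ)/def2-SVP. The bond order of C2-C4 at the transition state, 0.39, and that of O5-C8, 0.34, are about the same. Around them sit C2-S6 with a bond order of 1.29 at the transition state, C4-C8 with a bond order of 1.52 and S6-O5 with a bond order of 1.14.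

How far has each new bond come? C2-C4 stands at 39% of its change in bond order, and O5-C8 stands at 35% of its change in bond order. On average the two forming bonds stand at 37% of their change in bond order. The blind forecast that the transition state would be central does not hold: the saddle point is early.

Now the frontier orbitals. Partner A brings the HOMO of partner A at -6.7 eV at B3LYP-D3(BJ)/def2-SVP and the LUMO of partner A at -1.9 eV at B3LYP-D3(BJ)/def2-SVP. Partner B brings the HOMO of partner B at -7.0 eV at B3LYP-D3(BJ)/def2-SVP and the LUMO of partner B at 0.4 eV at B3LYP-D3(BJ)/def2-SVP. The gap from the HOMO of partner A to the LUMO of partner B at B3LYP-D3(BJ)/def2-SVP, 7.1 eV, is larger than the gap from the HOMO of partner B to the LUMO of partner A at B3LYP-D3(BJ)/def2-SVP, 5.1 eV. I follow the charge across the contact. Partner A has taken up 0.09 e of charge at the transition state, and partner B has given up 0.09 e of charge at the transition state.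

Energies come at the end. Unless something else is named, an energy here is an electronic energy at ωB97M-V/def2-TZVP on geometries from B3LYP-D3(BJ)/def2-SVP in the gas phase, and a barrier is counted from the complex of the two partners. For the whole step I get a -27.2 kcal/mol reaction energy in electronic energy between the minima at the two ends of the path at ωB97M-V/def2-TZVP//B3LYP-D3(BJ)/def2-SVP in the gas phase. The climb comes out as a 25.4 kcal/mol barrier in electronic energy above the complex of the two partners at ωB97M-V/def2-TZVP//B3LYP-D3(BJ)/def2-SVP in the gas phase. The blind forecast of 17.0 kcal/mol for the barrier in electronic energy above the complex of the two partners at ωB97M-V/def2-TZVP//B3LYP-D3(BJ)/def2-SVP in the gas phase was 8.4 kcal/mol too low.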